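How far along its path do the new bonds of this step get at the saddle point, and does that go with other steps of its kind?

The bonds to be made and broken can all be read from the labels of the reaction: `C[Si](C)(C)[c:5]1c(=O)o[cH:6][cH:4][cH:3]1.FC(F)[C:2]#[CH:8]>>C[Si](C)(C)[C@:5]12C(=O)O[C@H:6]([CH:4]=[CH:3]1)[C:2](C(F)F)=[CH:8]2`. As drawn, from left to right, this step is a Diels-Alder reaction of a 2-pyrone with an alkyne. Two bonds form, C5-C8 and C6-C2, and no bond breaks outright. The other changes are changes of bond order among the reacting carbons. Let us take the molecules one at a time.

The pyrone, `C[Si](C)(C)[c:5]1c(=O)o[cH:6][cH:4][cH:3]1`, is a ring of six atoms: five carbons and one oxygen. Going round it from C5, we meet the carbonyl carbon, the ring oxygen, C6, C4 and C3, and then C5 again. The four carbons C5, C3, C4 and C6 make up the chain that reacts, and its two ends are C5 and C6. C5 carries the trimethylsilyl group and is bonded to the carbonyl carbon. C6 carries a hydrogen and is bonded to the ring oxygen. C3 and C4 each carry a hydrogen.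

The alkyne, `FC(F)[C:2]#[CH:8]`, has its triple bond between C8 and C2 at the end of the molecule. C8 carries a hydrogen, and C2 carries the difluoromethyl group.

Now match the ends as the labels pair them. C5, with its trimethylsilyl group, is joined to C8, the carbon with the hydrogen. C6, beside the ring oxygen, is joined to C2, the carbon with the difluoromethyl group. Inside the old ring, C5-C3 drops to a single bond and C4-C6 drops to a single bond, while C3-C4 rises to a double bond. C8-C2 goes from a triple bond to a double bond.

The product is `C[Si](C)(C)[C@:5]12C(=O)O[C@H:6]([CH:4]=[CH:3]1)[C:2](C(F)F)=[CH:8]2`. C5 now has four neighbours: the silicon of the trimethylsilyl group, the carbonyl carbon, C3 and C8. C6 has a hydrogen, the ring oxygen, C4 and C2. Three bridges of two atoms each link C5 and C6: the carbonyl carbon with the ring oxygen, C3 with C4, and C8 with C2.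

Counted from the complex of the two partners, the energies are electronic, at B3LYP-D3(BJ)/def2-SVP in the gas phase; how far a bond has come is measured by the share made of its change in Wiberg bond order from end to end of the path. This step's barrier is 25.7 kcal/mol and its reaction energy -29.4 kcal/mol. The saddle point has C5-C8 at 2.30 Å (bond order 0.31) and C6-C2 at 2.17 Å (bond order 0.35). On the mean the two forming bonds have come 33% of their way at the saddle point; the 234 steps of its class computed alike show a median of 33%, eight of ten between 31% and 35%: this step lies inside that span. Cut in two at their median reaction energy, -32.0 kcal/mol, these steps part so: the more downhill half has its saddle points at a median of 32%, the other half at 34%: in this class the bonds have come less far at the saddle points of the more downhill steps; this step is of the less downhill half. Three classes computed alike, in the order of their median reaction energies, each with that median and with the median of how far the bonds have come at its saddle points: a 1,3-dipolar cycloaddition of a sulfine (a thiocarbonyl oxide) to an alkyne, 656 steps: -56.8 kcal/mol, 30%; this step's class, 234 steps: -32.0 kcal/mol, 33%; an uncatalysed transfer of two hydrogens from an alcohol to a carbonyl group, 125 steps: +6.0 kcal/mol, 51%. In this step's class the bonds have come within 2 points of the class's median in eight of ten or more of the steps: so much to allow for on a next step of the class; less far the more downhill that next step is. At the more reliable ωB97M-V/def2-TZVP the median reaction energy for the 1,3-dipolar cycloaddition of a sulfine to an alkyne would be about -49 kcal/mol in place of -56.8 kcal/mol.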